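The 4-methylphenyl member: `Cc1ccc(/[N:1]=[CH:2]/[CH:5]=[CH:8]\[CH3:6])cc1>>Cc1ccc([NH:1]/[CH:2]=[CH:5]\[CH:8]=[CH2:6])cc1`

The 4-pyridyl member: `c1cc(/[N:1]=[CH:2]/[CH:5]=[CH:8]\[CH3:6])ccn1>>c1cc([NH:1]/[CH:2]=[CH:5]\[CH:8]=[CH2:6])ccn1`

Taken from left to right as drawn, each of the two reactions is a [1,5] sigmatropic shift of hydrogen from a methyl group, cis to the imine carbon and facing the lone pair of nitrogen, to the nitrogen of a 1-azadiene, giving a dienamine.

Both reactions share one labelled chain of five heavy atoms: N1, C2, C5, C8 and C6. On the left-hand side of each stands an imine, its chain ending in a methyl group at C6. On the right-hand side stands a dienamine, its chain ending in a methylene group at C6. The bond H6-N1 forms and the bond H6-C6 breaks. C6-C8 rises to a double bond, C5-C2 rises to a double bond, C8-C5 drops to a single bond, and C2-N1 drops to a single bond. The one group that is changed is the aromatic ring on N1. In the 4-methylphenyl member it is a benzene ring with a methyl group para to N1. In the 4-pyridyl member it is a pyridine ring with its ring nitrogen para to N1. On both sides of each reaction the ring sits directly on N1, an atom whose bonds change. The methyl group or ring nitrogen that tells the two members apart lies further off, across the ring.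

The reaction energies compared are electronic ones, for the gas phase; either member's reaction energy is a difference between the reactant and the product, each at its lowest located minimum: right-hand side less left-hand side; two reaction energies within 1.0 kcal/mol of each other are too close to call; otherwise the more negative one is named as the lower; the structures of reactants and products were optimised once, at B3LYP-D3(BJ)/def2-SVP, and both levels use them.

At B3LYP/def2-SVP the reaction energy of the 4-methylphenyl member is -0.7 kcal/mol and that of the 4-pyridyl member -2.5 kcal/mol: a difference of 1.8 kcal/mol, and the 4-pyridyl member lies lower.

The reaction energies at B3LYP-D3(BJ)/def2-SVP are -0.6 kcal/mol (the 4-methylphenyl member) and -2.4 kcal/mol (the 4-pyridyl member); the 4-pyridyl member's reaction energy is the lower of the two, by 1.8 kcal/mol.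

The 4-pyridyl member's reaction energy less the 4-methylphenyl member's equals the energy of an exchange on paper, in which the 4-pyridyl member's reaction runs forwards and the 4-methylphenyl member's backwards.

As the level changes, the 4-methylphenyl member's reaction energy shifts by +0.1 kcal/mol, the 4-pyridyl member's by +0.1 kcal/mol; the difference is -1.8 kcal/mol both times: unchanged to the tenth.

Within the class (163 counted pairs from 135 reactions), a reaction energy shifts by 0.5 kcal/mol in the median, a difference by 0.3 kcal/mol (sizes only); eight in ten differences change by 1.1 kcal/mol at most; a lower member is named at B3LYP/def2-SVP in 123 pairs; at B3LYP-D3(BJ)/def2-SVP that member stays lower in 104, gives way in none, and the call is too close in 19; this pair is one of the pairs counted for the class.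

In the case of one more pair from this class, the difference at B3LYP/def2-SVP serves as the estimate at B3LYP-D3(BJ)/def2-SVP, to within 1.1 kcal/mol eight times out of ten; of the 123 ranked pairs the ranking survives in 104; for a single reaction energy the median shift is 0.5 kcal/mol: above a difference's 0.3 kcal/mol, yet under twice that; the 1.1 kcal/mol reflects how the differences scatter, not how accurate either level is.

In this pair the difference is the same to the tenth at both settings, within the rule's 1.1 kcal/mol; and the 4-pyridyl member keeps the lower reaction energy from B3LYP/def2-SVP to B3LYP-D3(BJ)/def2-SVP.

How often such an estimate holds was counted on some computed cases of the class; for further cases it may hold less often.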